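Which bonds does the step `C[N:1](C)/[C:7](O)=[C:5](/N)[C:4]#N>>C[N:1](C)[C:4]#N.N[C:5]#[C:7]O` make and break, and how high is its barrier? Sorted by what happens to the bonds, this step stands with steps that start from one molecule, from a public data set, recomputed alike, in which likewise a carbon-nitrogen bond forms, a carbon-carbon bond breaks, a carbon-nitrogen bond breaks and a carbon-carbon double bond becomes a triple bond. Of a structure only the changing bonds, and which of them have an atom in common, decide on membership; 10 non-hydrogen atoms is the largest member's size.

N1-C4 forms, C5-C4 breaks, N1-C7 breaks and C7-C5 rises to a triple bond. The reactant is a single open-chain molecule built on the C7-C5 double bond, with a substituent on each of the four remaining positions of that bond. C7 bears a hydroxyl group and a dimethylamino group, whose nitrogen is N1. C5 bears an amino group and a cyano group, whose carbon is C4. As drawn, N1 and C4 stand on the same side of the double bond. At the saddle point the reacting atoms N1, C5, C4 and C7 form a ring of four atoms. The one molecule gives two. The new N1-C4 bond makes dimethylcyanamide, in which C4 bears N1 and keeps its triple bond to the nitrile nitrogen. The new triple bond between C7 and C5 makes the second product, in which C7 bears the hydroxyl group and C5 the amino group as their only substituents.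

Electronic energies in the gas phase, barriers from the minimum at the reactant end of the path; both levels on geometries from B3LYP-D3(BJ)/def2-SVP. This step's barrier is 86.5 kcal/mol at B3LYP-D3(BJ)/def2-SVP and 93.9 kcal/mol at ωB97M-V/def2-TZVP: it moves by +7.4 kcal/mol. The class's own record, 56 steps computed alike: a median move of +0.5 kcal/mol, eight of ten from -3.4 kcal/mol to +5.5 kcal/mol: this step lies over the upper end of that span. In the median the class hardly moves, by +0.5 kcal/mol: what matters is the allowance; what carries over to a next step computed alike is the barrier at B3LYP-D3(BJ)/def2-SVP plus the class's median, with an allowance of 5.0 kcal/mol, as an estimate of the barrier at ωB97M-V/def2-TZVP: eight of ten or more of the counted steps lay inside. Left as it stands, this step's 86.5 kcal/mol at B3LYP-D3(BJ)/def2-SVP lies 7.4 kcal/mol from its barrier at ωB97M-V/def2-TZVP; the sum with the median, 87.0 kcal/mol, is 6.9 kcal/mol off, outside the allowance. This step is one of the 56 steps counted.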